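I start with the drawing: `CS[C:3](=[S:8])[O:4][CH2:5][C@H:9](C)c1ccccc1>>CS[C:3]([SH:8])=[O:4].C[C:9](c1ccccc1)=[CH2:5]`. C9 carries a methyl group, a phenyl ring and H9. C5 is a methylene end, bound to O4 and to C9. C3 carries a methylthio group and O4, and S8 is double-bonded to it. As drawn, from left to right, this step is a Chugaev elimination. I count one bond forming and two breaking: H9-S8 forms, H9-C9 breaks, C5-O4 breaks. C9-C5 rises to a double bond. O4-C3 rises to a double bond. C3-S8 drops to a single bond. At the transition state the reacting atoms form a ring of six atoms: H9, S8, C3, O4, C5 and C9.

What should this cost? The forecaster reasoned that conjugation with the phenyl ring should stabilise the new C9-C5 double bond at the transition state. It concluded that this should lower the barrier. It judged the primary carbon C5 a minor penalty. And the energy of the step? The forecaster argued that trading a thiocarbonyl for a carbonyl would be a strong driver. It expected the conjugated alkene to favour the products further. The forecaster concluded that the step should run downhill in electronic energy.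

Now I need energies. The level is ωB97M-V/def2-TZVP//B3LYP-D3(BJ)/def2-SVP in the gas phase and the energies are given in electronic energy, unless something else is named; a barrier is counted from the reactant at its lowest located minimum. The calculation puts the climb at a barrier of 43.4 kcal/mol in electronic energy above the reactant at its lowest located minimum at ωB97M-V/def2-TZVP//B3LYP-D3(BJ)/def2-SVP in the gas phase. The blind forecast of 31.0 kcal/mol for the barrier in electronic energy above the reactant at its lowest located minimum at ωB97M-V/def2-TZVP//B3LYP-D3(BJ)/def2-SVP in the gas phase came out 12.4 kcal/mol too low.

Next I go through the kinds of energy, one at a time. Zero-point energy is the vibrational energy that a molecule keeps even at its lowest vibrational level. With that term I have a barrier of 38.9 kcal/mol in electronic energy with zero-point energy above the reactant at its lowest located minimum at ωB97M-V/def2-TZVP//B3LYP-D3(BJ)/def2-SVP in the gas phase. Enthalpy is my next stop, with a barrier of 38.9 kcal/mol in enthalpy above the reactant at its lowest located minimum at ωB97M-V/def2-TZVP//B3LYP-D3(BJ)/def2-SVP in the gas phase. Then I take free energy, and the saddle point stands at a barrier of 39.3 kcal/mol in free energy (harmonic, 1 atm) above the reactant at its lowest located minimum at ωB97M-V/def2-TZVP//B3LYP-D3(BJ)/def2-SVP in the gas phase. Going from electronic energy to free energy (harmonic, 1 atm) at B3LYP-D3(BJ)/def2-SVP in the gas phase lowers the barrier, counted from the reactant at its lowest located minimum, by 4.1 kcal/mol. I turn to the low modes and write down a barrier of 39.0 kcal/mol in free energy (low modes after Grimme, 1 atm) above the reactant at its lowest located minimum at ωB97M-V/def2-TZVP//B3LYP-D3(BJ)/def2-SVP in the gas phase. I change the standard state and write down a barrier of 39.3 kcal/mol in free energy (harmonic, 1 M) above the reactant at its lowest located minimum at ωB97M-V/def2-TZVP//B3LYP-D3(BJ)/def2-SVP in the gas phase. Both changes at once leave a barrier of 39.0 kcal/mol in free energy (low modes after Grimme, 1 M) above the reactant at its lowest located minimum at ωB97M-V/def2-TZVP//B3LYP-D3(BJ)/def2-SVP in the gas phase.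

Where does the count begin? The minimum at the reactant end of the path is a starting point of its own. From there I take a barrier of 43.5 kcal/mol in electronic energy above the minimum at the reactant end of the path at ωB97M-V/def2-TZVP//B3LYP-D3(BJ)/def2-SVP in the gas phase.

Last, I look at where the step leads. The path closes with a reaction energy of 3.3 kcal/mol in electronic energy between the minima at the two ends of the path at ωB97M-V/def2-TZVP//B3LYP-D3(BJ)/def2-SVP in the gas phase. The geometry level has a reaction energy of 1.9 kcal/mol in electronic energy between the minima at the two ends of the path at B3LYP-D3(BJ)/def2-SVP in the gas phase. The separated products show a reaction energy of 9.8 kcal/mol in electronic energy between the separate, relaxed molecules of the two sides at ωB97M-V/def2-TZVP//B3LYP-D3(BJ)/def2-SVP in the gas phase. The blind forecast of -13.0 kcal/mol for the reaction energy in electronic energy between the separate, relaxed molecules of the two sides at ωB97M-V/def2-TZVP//B3LYP-D3(BJ)/def2-SVP in the gas phase came out 22.8 kcal/mol too low.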